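`CC(C)O[C:6](=[O:4])[CH:7]=[C:2]=[O:10].C[C:5]#[CH:8]>>CC(C)O[c:6]1[o:4][cH:8][c:5](C)[c:2](=[O:10])[cH:7]1`

`c1cc([C:6]([CH:7]=[C:2]=[O:10])=[O:4])ccn1.C[C:5]#[CH:8]>>C[c:5]1[c:2](=[O:10])[cH:7][c:6](-c2ccncc2)[o:4][cH:8]1`

Taken from left to right as drawn, each of the two reactions is a [4+2] cycloaddition of an alpha-oxoketene with an alkyne to a 4H-pyran-4-one.

The isopropoxy member and the 4-pyridyl member have the same alkyne on the left-hand side, with C5 and C8 joined by a triple bond, a methyl group on C5 and a hydrogen on C8. The other molecule on the left-hand side is, in both members, an alpha-oxoketene: the chain O4, C6, C7, C2, O10, with double bonds O4 to C6, C7 to C2 and C2 to O10. The right-hand side of each reaction holds one molecule, a six-membered ring of O4, C6, C7, C2, C5 and C8, with O10 as a carbonyl oxygen on C2. Two new bonds close that ring: O4-C8 forms and C2-C5 forms. No link between two atoms is lost. O4-C6 drops to a single bond, C7-C2 drops to a single bond, C8-C5 drops to a double bond, and C6-C7 rises to a double bond. The one group that is changed stands on C6, on both sides of the reaction. In the isopropoxy member it is bound to C6 through its oxygen; in the 4-pyridyl member, through the ring carbon opposite the ring nitrogen. C6 is itself an atom whose bonds change, and in the product it is the ring carbon between O4 and C7.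

Gas phase and electronic energy are common to the four reaction energies; reactants and products keep the structures optimised at B3LYP-D3(BJ)/def2-SVP, at whichever level their energy is computed; right-hand side less left-hand side, taken between the separate, relaxed molecules of the two sides: that is either member's reaction energy; lower means further towards the negative; at 1.0 kcal/mol or less apart, two reaction energies are too close to call.

Taken at M06-2X/def2-TZVP, the reaction energy is -42.5 kcal/mol in the isopropoxy member's case and -56.6 kcal/mol in the 4-pyridyl member's: the 4-pyridyl member is lower in reaction energy by 14.1 kcal/mol.

For the reaction energy at ωB97M-V/def2-TZVP the calculation returns -42.3 kcal/mol for the isopropoxy member and -56.1 kcal/mol for the 4-pyridyl member: the 4-pyridyl member is lower in reaction energy by 13.8 kcal/mol.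

Run the 4-pyridyl member's reaction forwards and the isopropoxy member's backwards, on paper: the energy of that exchange is the 4-pyridyl member's reaction energy less the isopropoxy member's.

The shifts from M06-2X/def2-TZVP to ωB97M-V/def2-TZVP are +0.2 kcal/mol (the isopropoxy member) and +0.5 kcal/mol (the 4-pyridyl member); the difference between the two changes by 0.3 kcal/mol, from -14.1 kcal/mol to -13.8 kcal/mol.

Within the class (335 counted pairs from 231 reactions), the median sizes are 0.5 kcal/mol for the shift of a reaction energy and 0.3 kcal/mol for the change of a difference; in eight pairs out of ten the change stays at 0.6 kcal/mol or less; of 215 pairs with a lower member at M06-2X/def2-TZVP, that member is still the lower at ωB97M-V/def2-TZVP in 203, the other one in none, and the call is too close in 12; the pairs counted for the class include this pair.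

Looking ahead to the next pair of this class, estimate the difference at ωB97M-V/def2-TZVP by the one at M06-2X/def2-TZVP; eight times out of ten the two lie within 0.6 kcal/mol; of the 215 ranked pairs the ranking survives in 203; single reaction energies are shifted more, but less than twice as much: 0.5 kcal/mol against 0.3 kcal/mol in the median; whether either level is right in itself, these counts do not say.

Held against that rule, this pair's difference changes by 0.3 kcal/mol, within the rule's 0.6 kcal/mol; and the 4-pyridyl member keeps the lower reaction energy from M06-2X/def2-TZVP to ωB97M-V/def2-TZVP.

How often such an estimate holds was counted on some computed cases of the class; for further cases it may hold less often.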